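Which bonds have to be made and which broken in `CO[C:8](=[O:2])[CH-:5][N+:9]#[C:3]c1cccc(Cl)c1>>CO[c:8]1[o:2][c:3](-c2cccc(Cl)c2)[n:9][cH:5]1`? One bond is new, C3-O2, and none breaks as drawn.

As drawn, from left to right, this step is a ring closure of a C-acyl nitrile ylide to an oxazole.

What does the reactant carry at its reacting atoms? C5 bears one hydrogen and a formal negative charge, and N9, triply bonded to C3, bears a formal positive charge. C5 is joined to N9 and to C8, the carbonyl carbon of a methyl ester, whose carbonyl oxygen is O2 and whose other substituent is the methoxy group. C3 carries a phenyl ring with chlorine in the meta position. O2 and C3 stand at the two ends of an open chain running through C8, C5 and N9.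

How do the bonds of that chain change? C3-O2 closes a five-membered ring. C8-O2 drops to a single bond, C5-C8 rises to a double bond, and C3-N9 drops to a double bond.

What is new in the product? It is an oxazole with no formal charges, in which O2 links C8 to C3, and C3 bears O2 beside the chlorophenyl ring.

Geometries from B3LYP-D3(BJ)/def2-SVP; on them electronic energies in the gas phase, barriers from the reactant at its lowest located minimum.

This step's barrier reads 6.5 kcal/mol at B3LYP-D3(BJ)/def2-SVP and 7.0 kcal/mol at B3LYP-D3(BJ)/def2-TZVP, a move by +0.5 kcal/mol.

The moves of 53 steps computed alike in its class have the median +0.3 kcal/mol; eight of ten moves range from -0.2 kcal/mol to +0.7 kcal/mol: this step lies inside that span.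

The class's median move, +0.3 kcal/mol, is slight, and the allowance is what counts; on a next step computed alike the B3LYP-D3(BJ)/def2-SVP barrier and the class's median together estimate the barrier that B3LYP-D3(BJ)/def2-TZVP would give, allowance 0.5 kcal/mol: no fewer than eight of ten counted steps lay within the allowance.

This step's own barriers, 6.5 kcal/mol at B3LYP-D3(BJ)/def2-SVP and 7.0 kcal/mol at B3LYP-D3(BJ)/def2-TZVP, differ by 0.5 kcal/mol; the class's median added gives a sum of 6.8 kcal/mol, 0.2 kcal/mol away: within the allowance.

This step is itself among the 53 steps counted.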